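`CC(=O)[N-:3]/[N+:9](C)=[N:5]/C(F)(F)F.C[C:1]#[CH:2]>>CC(=O)[N:3]1[N:9](C)[N:5](C(F)(F)F)[C:1](C)=[CH:2]1`

`CC(=O)[N-:3]/[N+:9](C)=[N:5]/C(F)(F)F.CS[C:1]#[CH:2]>>CS[C:1]1=[CH:2][N:3](C(C)=O)[N:9](C)[N:5]1C(F)(F)F`

As drawn, from left to right, either reaction is a 1,3-dipolar cycloaddition of an azimine to an alkyne.

The one change between the two structures is on the alkyne: the methyl member has a methyl group on C1, and the methylthio member has a methylthio group there, joined to C1 through its sulfur. The alkyne in each case is terminal, with C1 triple-bonded to C2 and a hydrogen on C2. The other partner is one and the same molecule in the methyl member and the methylthio member, an open chain of three nitrogens. N3 at one end carries an acetyl group and the formal negative charge. N9 in the middle carries a methyl group and the formal positive charge, and it is double-bonded to N5. N5 at the other end carries a trifluoromethyl group. Two new bonds form in each reaction: N5-C1 and N3-C2. As drawn, no bond breaks. C1-C2 drops to a double bond, and N5-N9 drops to a single bond. The changed group sits directly on a reacting atom: C1 gains the bond to N5. Each product is a neutral ring of five atoms, running N3, N9, N5, C1, C2, with the double bond between C1 and C2. The acetyl group stays on N3, the methyl group on N9 and the trifluoromethyl group on N5, and C2 keeps its hydrogen.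

Two barriers that lie 1.0 kcal/mol or less apart count as too close to call; no structure is optimised anew for the other kind of energy: geometries and harmonic frequencies are those of B3LYP-D3(BJ)/def2-SVP; the barriers are told at B3LYP-D3(BJ)/def2-SVP, in the gas phase, all of them; the zero of both barriers is the separated molecules; the zero-point-corrected energy is the electronic energy plus the zero-point energy of the harmonic vibrations.

The methyl member comes to a barrier of 7.3 kcal/mol in electronic energy, the methylthio member to one of 6.4 kcal/mol: 0.9 kcal/mol apart, and so too close to call.

The methyl member's barrier stands at 8.4 kcal/mol and the methylthio member's at 7.2 kcal/mol in the zero-point-corrected energy, a gap of 1.2 kcal/mol with the methylthio member as the lower.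

The methyl member's barrier moves by +1.1 kcal/mol from electronic energy to the zero-point-corrected energy, the methylthio member's by +0.8 kcal/mol; the methylthio member's barrier less the methyl member's makes a gap of -0.9 kcal/mol before the change and of -1.2 kcal/mol after, a move of 0.3 kcal/mol.

For the 532 pairs counted in this class, which 359 reactions make up, a single barrier moves by a median of 0.9 kcal/mol, the gap of a pair by a median of 0.2 kcal/mol, signs left aside; eight of ten gaps keep within 0.3 kcal/mol; of the 355 pairs whose gap is called in electronic energy, the order is kept in the zero-point-corrected energy by 342, turned round by none and too close to call for 13; this pair is among those counted.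

For a further pair of this class, the gap in the zero-point-corrected energy is usually found within 0.3 kcal/mol of the gap in electronic energy; the barriers themselves move at least twice as far: 0.9 kcal/mol in the median against 0.2 kcal/mol; none of these numbers says how accurate the harmonic treatment is.

With 0.3 kcal/mol, the move of this pair's gap lies within the 0.3 kcal/mol that eight of ten keep; and an order that cannot be called in electronic energy is called in the zero-point-corrected energy: the lower barrier is the methylthio member's.

How often such an estimate holds was counted on some computed cases of the class; for further cases it may hold less often.

The electronic barriers are better taken from ωB97M-V/def2-TZVP, which on the same geometries gives 14.0 kcal/mol for the methyl member and 14.5 kcal/mol for the methylthio member. With zero-point energy, by the same corrections as above, they become 15.1 kcal/mol for the methyl member and 15.3 kcal/mol for the methylthio member, so there the two barriers are too close to rank.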